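`C=C[C:2]#[N+:9][O-:7].C[C:6](c1ncco1)=[S:3]>>C=C[C:2]1=[N:9][O:7][C@@:6](C)(c2ncco2)[S:3]1`

`[CH:2]#[N+:9][O-:7].C[C:6](c1ncco1)=[S:3]>>C[C@@:6]1(c2ncco2)[O:7][N:9]=[CH:2][S:3]1`

As drawn, from left to right, either reaction is a 1,3-dipolar cycloaddition of a nitrile oxide to a thiocarbonyl group.

In the vinyl member and the hydrogen member alike, the thiocarbonyl partner is the same molecule: a thioketone whose carbon C6 is double-bonded to S3 and carries a methyl group and an oxazole ring, attached through the ring carbon that lies between the ring nitrogen and the ring oxygen. The other partner in each reaction is a nitrile oxide, a chain of C2, N9 and O7 with a triple bond C2-N9, a formal positive charge on N9 and a formal negative charge on O7. Two bonds form in both reactions: C2-S3 and O7-C6. S3-C6 drops to a single bond, and C2-N9, triple in the nitrile oxide, stands as a double bond in the product. The one group that is changed sits on C2, an atom that gains a bond: the vinyl member has a vinyl group there, the hydrogen member a hydrogen atom. Each product is a five-membered ring of C2, N9, O7, C6 and S3, in which C6 is a stereocentre and the group on C2 remains in place.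

The barriers are told in electronic energy, in the gas phase; for either member a barrier is the height above the separated molecules; no lower barrier is named where the two lie within 1.0 kcal/mol; the geometries come from B3LYP-D3(BJ)/def2-SVP for both levels. The vinyl member's barrier stands at 7.3 kcal/mol and the hydrogen member's at 7.8 kcal/mol at M06-2X/def2-TZVP; with 0.5 kcal/mol between the two, the barriers are too close to call. At ωB97M-V/def2-TZVP, the vinyl member has a barrier of 4.6 kcal/mol and the hydrogen member one of 5.9 kcal/mol, a gap of 1.3 kcal/mol with the vinyl member as the lower. Going from M06-2X/def2-TZVP to ωB97M-V/def2-TZVP, the barrier of the vinyl member moves by -2.7 kcal/mol, that of the hydrogen member by -1.9 kcal/mol; the hydrogen member's barrier less the vinyl member's makes a gap of +0.5 kcal/mol before the change and of +1.3 kcal/mol after, a move of 0.8 kcal/mol. For the 50 pairs counted in this class, which 46 reactions make up, a barrier's move has a median size of 2.2 kcal/mol, a gap's move one of 0.3 kcal/mol, and eight of ten gaps move by no more than 0.7 kcal/mol; where the gap is called at M06-2X/def2-TZVP, in 31 pairs, the order holds at ωB97M-V/def2-TZVP in 31, turns in none and is too close to call in none; the count holds this pair too. With a further pair of the class in view, carry the gap over from M06-2X/def2-TZVP to ωB97M-V/def2-TZVP unchanged and allow 0.7 kcal/mol, which covers eight cases of ten; a barrier by itself moves by 2.2 kcal/mol in the median, at least twice as far as a gap (0.3 kcal/mol); how true either level is lies outside these numbers. With 0.8 kcal/mol, the move of this pair's gap lies beyond the 0.7 kcal/mol that eight of ten keep; at M06-2X/def2-TZVP the two are too close to call; at ωB97M-V/def2-TZVP the vinyl member has the lower barrier.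

How often such an estimate holds was counted on some computed cases of the class; for further cases it may hold less often.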